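The question is how high the barrier of `C[C@@H:9]1[CH:1]=[C:2](c2ccc(F)cc2)[CH2:4][C:5]1=[O:7]>>C/[CH:9]=[CH:1]/[C:2](c1ccc(F)cc1)=[CH2:4].[C-:5]#[O+:7]` lies and what its transition state looks like.

The forecaster thought that C5 would depart with O7 and that both of its bonds to the ring would break in one motion. The step drawn here, read from left to right, is a cheletropic loss of carbon monoxide from a cyclic ketone to a diene.

The reactant is a five-membered cyclic ketone. Its ring runs through C9, C1, C2, C4 and C5; O7 sits on C5, the methyl group on C9 and the fluorophenyl group on C2, and C1 and C2 share the ring double bond. Two bonds break, C9-C5 and C4-C5. In the diene, C9-C1 rises to a double bond, C2-C4 rises to a double bond, and C1-C2 drops to a single bond; in the carbon monoxide, C5-O7 rises to a triple bond.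

The forecaster reasoned that the cost would lie in weakening two carbon-carbon single bonds before the conjugation of the diene could repay it. The forecaster expected the methyl group on C9 and the aryl group on C2 to bring the barrier down somewhat from that of the bare ring. The two breaking bonds should stretch unequally. It reasoned that a longer C9-C5 would put the developing electron density on the allyl unit running from C9 through C1 to C2. That should be the better stabilized choice, and C9-C5 should therefore be the longer bond at the transition state. The forecaster concluded that a product side only somewhat uphill would place the transition state midway, a central one.

The calculation locates a transition state with a single imaginary frequency of 498i cm-1, and along the path the bonds change in one stage. Barriers are counted from the reactant at its lowest located minimum; unless something else is named they are given in electronic energy, in the gas phase, at ωB97M-V/def2-TZVP//B3LYP-D3(BJ)/def2-SVP. For the height of the climb, on the geometries optimised at B3LYP-D3(BJ)/def2-SVP, the saddle point's and those of the minima on both sides, the barrier in electronic energy above the reactant at its lowest located minimum in the gas phase comes to 53.1 kcal/mol at B3LYP-D3(BJ)/def2-SVP, 51.0 kcal/mol at B3LYP-D3(BJ)/6-31G(d), 52.9 kcal/mol at M06-2X/def2-TZVP, 59.8 kcal/mol at PBE0-D3(BJ)/def2-SVP and 55.1 kcal/mol at ωB97M-V/def2-TZVP. The blind forecast of 44.0 kcal/mol for the barrier in electronic energy above the reactant at its lowest located minimum at ωB97M-V/def2-TZVP//B3LYP-D3(BJ)/def2-SVP in the gas phase came out 11.1 kcal/mol too low.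

With a continuum medium in place, going from the gas phase to the SMD (solvation model based on density) continuum model of toluene at B3LYP-D3(BJ)/def2-SVP, in electronic energy, raises the barrier, counted from the reactant at its lowest located minimum, by 2.6 kcal/mol. Likewise, going from the gas phase to the SMD (solvation model based on density) continuum model of acetonitrile at B3LYP-D3(BJ)/def2-SVP, in electronic energy, raises the barrier, counted from the reactant at its lowest located minimum, by 3.5 kcal/mol. The step ends with a reaction energy of 24.8 kcal/mol in electronic energy between the separate, relaxed molecules of the two sides at ωB97M-V/def2-TZVP//B3LYP-D3(BJ)/def2-SVP in the gas phase.

Next comes the geometry. The path starts from C9-C5 at 1.54 Å at the reactant end of the path and C4-C5 at 1.53 Å. The optimised structure of the transition state has C9-C5 at 2.18 Å at the transition state. The forecast of 2.25 Å for C9-C5 came out 0.07 Å too long, which counts as a hit. The second breaking bond stands at C4-C5 at 2.05 Å. The forecast of 2.05 Å for C4-C5 came out exactly right, which counts as a hit.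

What remains is the look of the transition state, and that needs the electronic structure. The bond orders are of Wiberg's kind, in the IAO basis and the charges are IAO charges, at B3LYP-D3(BJ)/def2-SVP. The two breaking bonds carry a C9-C5 bond order of 0.37 at the transition state and a C4-C5 bond order of 0.45. The carbons of the diene carry a C9-C1 bond order of 1.42, a C2-C4 bond order of 1.35 and a C1-C2 bond order of 1.37. The departing fragment shows a C5-O7 bond order of 2.24. Its carbon carries 0.39 e on C5 at the reactant end of the path and 0.20 e on C5 at the transition state.

In the motion across the barrier, of the stretching of the two breaking bonds in the imaginary mode, C9-C5 makes up 36%. As for progress, C9-C5 has covered 62% of the way to its product bond order at the transition state. In the same way, C4-C5 has covered 54% of the way to its product bond order. The path has a synchronicity of 0.93 at the transition state. The two breaking bonds have made 58% of their change in bond order on average at the transition state. The blind forecast that the transition state would be central holds: the saddle point is central.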